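Question: for the step `CC(C)C1(C)C[C:9](=[O+:7][O-:3])C1>>CC(C)[C@]1(C)C[C@@:9]2(C1)[O:7][O:3]2`, how far does the barrier differ from one level of theory to another?

Answer: one bond has to be made, C9-O3, and none has to be broken outright, while C9-O7 drops to a single bond. The reactant has a four-membered carbon ring with a methyl and an isopropyl group on one corner and a chain of two oxygens on the opposite corner. C9 is double bonded to O7, which carries the positive formal charge, and O3 carries the negative one. The product has no formal charges, and a three-membered ring of one carbon and two oxygens shares a corner with the four-membered ring.

As drawn, from left to right, this step is a closure of a carbonyl oxide to a dioxirane.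

The saddle point and the minima on both sides were optimised at B3LYP-D3(BJ)/def2-SVP, and every other level is a single point on those geometries. Two questions are open. What does going to each other level do to the barrier, and what value does the barrier take at each?

Unless something else is named, barriers are counted from the reactant at its lowest located minimum and given in electronic energy, in the gas phase, at B3LYP-D3(BJ)/def2-SVP.

The shifts come first, starting with a change of basis set alone: from B3LYP-D3(BJ)/def2-SVP to B3LYP-D3(BJ)/def2-TZVP//B3LYP-D3(BJ)/def2-SVP the barrier, counted from the reactant at its lowest located minimum, moves by 0.8 kcal/mol: the two values count as about the same; both barriers are in electronic energy in the gas phase. The next two levels share a second density functional and differ in basis set. For the first of them, from B3LYP-D3(BJ)/def2-SVP to M06-2X/6-31G(d)//B3LYP-D3(BJ)/def2-SVP the barrier, counted from the reactant at its lowest located minimum, moves by 0.1 kcal/mol: the two values count as about the same; both barriers are in electronic energy in the gas phase. For the second, from B3LYP-D3(BJ)/def2-SVP to M06-2X/6-311+G(d,p)//B3LYP-D3(BJ)/def2-SVP the barrier, counted from the reactant at its lowest located minimum, moves by 0.1 kcal/mol: the two values count as about the same; both barriers are in electronic energy in the gas phase. A third density functional closes the set: from B3LYP-D3(BJ)/def2-SVP to ωB97X-D/def2-SVP//B3LYP-D3(BJ)/def2-SVP the barrier, counted from the reactant at its lowest located minimum, moves by 0.5 kcal/mol: the two values count as about the same; both barriers are in electronic energy in the gas phase.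

Now the barriers themselves, in the same order. The starting value is a barrier that comes to 20.2 kcal/mol above the reactant at its lowest located minimum, in electronic energy at B3LYP-D3(BJ)/def2-SVP in the gas phase. With the basis set changed, the step has a barrier that comes to 19.4 kcal/mol above the reactant at its lowest located minimum, in electronic energy at B3LYP-D3(BJ)/def2-TZVP//B3LYP-D3(BJ)/def2-SVP in the gas phase. The second density functional gives a barrier that comes to 20.1 kcal/mol above the reactant at its lowest located minimum, in electronic energy at M06-2X/6-31G(d)//B3LYP-D3(BJ)/def2-SVP in the gas phase. Its other basis set gives a barrier that comes to 20.3 kcal/mol above the reactant at its lowest located minimum, in electronic energy at M06-2X/6-311+G(d,p)//B3LYP-D3(BJ)/def2-SVP in the gas phase. The third density functional gives a barrier that comes to 20.7 kcal/mol above the reactant at its lowest located minimum, in electronic energy at ωB97X-D/def2-SVP//B3LYP-D3(BJ)/def2-SVP in the gas phase.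

What does the calculation give for the reaction energy across the same levels? The starting value is a -21.5 kcal/mol reaction energy between the reactant and the product, each at its lowest located minimum, in electronic energy at B3LYP-D3(BJ)/def2-SVP in the gas phase. With the basis set changed, the step has a -18.9 kcal/mol reaction energy between the reactant and the product, each at its lowest located minimum, in electronic energy at B3LYP-D3(BJ)/def2-TZVP//B3LYP-D3(BJ)/def2-SVP in the gas phase. The second density functional gives a -29.4 kcal/mol reaction energy between the reactant and the product, each at its lowest located minimum, in electronic energy at M06-2X/6-31G(d)//B3LYP-D3(BJ)/def2-SVP in the gas phase. Its other basis set gives a -25.7 kcal/mol reaction energy between the reactant and the product, each at its lowest located minimum, in electronic energy at M06-2X/6-311+G(d,p)//B3LYP-D3(BJ)/def2-SVP in the gas phase. The third density functional gives a -25.6 kcal/mol reaction energy between the reactant and the product, each at its lowest located minimum, in electronic energy at ωB97X-D/def2-SVP//B3LYP-D3(BJ)/def2-SVP in the gas phase.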